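Here is today's case; read it slowly, from left to right: `C[C:1](C)=[N+:4]=[N-:5].C[C:8]#[C:3]C1CCC1>>C[C:1]1(C)[N:4]=[N:5][C:8](C)=[C:3]1C1CCC1`. The forecaster thought first of the two methyl groups on C1, which should raise the energy of the highest occupied orbital of the dipole and make that carbon a stronger nucleophile.

The step drawn here, read from left to right, is a 1,3-dipolar cycloaddition of a diazo compound to an alkyne.

Partner A is `C[C:1](C)=[N+:4]=[N-:5]`, which bears C1, N4 and N5, and partner B is `C[C:8]#[C:3]C1CCC1`, which bears C3 and C8.

Now read the labels with me, as you would with nothing but the drawing in front of you. C1 carries two methyl groups, C8 carries one methyl group, and C3 carries the cyclobutyl ring. Which bonds must form? C1-C3 and N5-C8 form, and they close a five-membered ring of C1, N4, N5, C8 and C3. In the drawing C3-C8 drops to a double bond and C1-N4 drops to a single bond.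

What about the other molecule, the alkyne? The forecaster reasoned that an alkyne bearing only alkyl groups would be a poor acceptor. The forecaster judged that such an alkyne would offer no strong polarization to pull the timing of the two new bonds far apart. The forecaster expected the carbon end to run slightly ahead, with C1-C3 the shorter contact at the saddle point and N5-C8 the longer one.

How far along the path should that saddle point lie? The forecaster reasoned that two sigma bonds would replace a pi bond and a weak dipolar arrangement. A step that strongly downhill should reach its saddle point while the fragments were still apart and hardly distorted. The forecaster concluded that the transition state would be early.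

And how high should the barrier be? The forecaster reasoned that the barrier would come from a nucleophilic diazo carbon meeting an unactivated dialkyl alkyne, and that one figure in electronic energy above the separated molecules could be named from that.

Now you can open the calculation. What kind of path does it find? The path has a single stage.

Where do the new bonds finish? In the closed ring the calculation has a C1-C3 distance of 1.51 Å at the product end of the path and an N5-C8 distance of 1.44 Å. Keep those two values in mind as you step back to the saddle point.

The optimised saddle point has a C1-C3 distance of 2.31 Å at the transition state. The forecast of 2.25 Å for C1-C3 proved 0.06 Å too short, which counts as a hit.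

The other new bond shows an N5-C8 distance of 2.30 Å. The forecast of 2.40 Å for N5-C8 proved 0.10 Å too long, which counts as a hit.

Distances are one ruler, and you have a second one. How far have the bonds come in electronic terms? Here by bond order is meant the Wiberg bond order in the IAO basis, by charge the IAO charge, at B3LYP-D3(BJ)/def2-SVP. The saddle point carries a bond order of 0.27 for C1-C3 at the transition state and a bond order of 0.25 for N5-C8. Beside them stand a bond order of 1.29 for C1-N4, a bond order of 2.49 for C3-C8 and a bond order of 2.26 for N4-N5.

Turn those orders into progress along the path. C1-C3 stands at 27% of its change in bond order, and N5-C8 stands at 23% of its change in bond order. On average the two forming bonds stand at 25% of their change in bond order. The blind forecast that the transition state would be early holds: the saddle point is early.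

Has charge moved between the two molecules at that point? Partner A has given up 0.09 e of charge at the transition state, and partner B has taken up 0.09 e of charge at the transition state.

What do the frontier orbitals of the separate molecules look like? The gap from the HOMO of partner B to the LUMO of partner A at B3LYP-D3(BJ)/def2-SVP, 5.7 eV, is smaller than the gap from the HOMO of partner A to the LUMO of partner B at B3LYP-D3(BJ)/def2-SVP, 6.6 eV. The two levels behind that first gap are the HOMO of partner B at -6.7 eV at B3LYP-D3(BJ)/def2-SVP and the LUMO of partner A at -1.0 eV at B3LYP-D3(BJ)/def2-SVP.

That leaves the energy, and you need the convention before any figure. Here energies are given in electronic energy at ωB97M-V/def2-TZVP//B3LYP-D3(BJ)/def2-SVP in the gas phase and a barrier is counted from the separated molecules, unless something else is named. Between the two ends of the step the calculation places a -58.7 kcal/mol reaction energy at ωB97M-V/def2-TZVP//B3LYP-D3(BJ)/def2-SVP in the gas phase, in electronic energy, between the separate, relaxed molecules of the two sides.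

And the climb to the saddle point? The barrier in electronic energy above the separated molecules in the gas phase, always with the saddle point and the minima on both sides as optimised at B3LYP-D3(BJ)/def2-SVP, comes to 12.4 kcal/mol at B3LYP-D3(BJ)/def2-SVP, 14.6 kcal/mol at B3LYP-D3(BJ)/def2-TZVP, 17.5 kcal/mol at M06-2X/def2-TZVP, 17.5 kcal/mol at ωB97X-D/def2-TZVP and 15.2 kcal/mol at ωB97M-V/def2-TZVP. The blind forecast of 19.0 kcal/mol for the barrier in electronic energy above the separated molecules at ωB97M-V/def2-TZVP//B3LYP-D3(BJ)/def2-SVP in the gas phase proved 3.8 kcal/mol too high.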